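In the reactant `C[C@]1(CCO)[O:7][CH2:5]1` the reacting carbon C5 is the methylene member of a three-membered ether ring. It carries the two hydrogens H5a and H5b, and it is bonded to the ring oxygen O7 and to the quaternary ring carbon. That quaternary carbon holds a methyl group and a hydroxyethyl chain; neither group takes part in the bond changes. The whole step is written `C[C@]1(CCO)[O:7][CH2:5]1>>C[C@]1(CCO)[O+:7]=[C-:5]1.[H][H]`. Both hydrogens leave from the same carbon: C5-H5a breaks, C5-H5b breaks, and H5a-H5b forms, giving the hydrogen molecule `[H][H]`. The other product, `C[C@]1(CCO)[O+:7]=[C-:5]1`, keeps the small ring and both substituents. C5 is left with no hydrogen and a formal negative charge, O7 has a formal positive charge, and C5-O7 rises to a double bond. At the saddle point the reacting atoms C5, H5a and H5b form a ring of three atoms.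

The saddle point and the minima on both sides of it were optimised at B3LYP-D3(BJ)/def2-SVP in the gas phase; each of the other levels enters as a single-point energy on those geometries. Two questions are open. How high is the barrier for pushing two hydrogens off one carbon? And how much does that number move when the level is changed? For the energies a convention is needed: barriers are counted from the minimum at the reactant end of the path; unless something else is named they are given in electronic energy, in the gas phase, at B3LYP-D3(BJ)/def2-SVP.

The shifts come before the barriers, taken from the geometry's own level outward. With the same basis set, going from B3LYP-D3(BJ)/def2-SVP to B3LYP/def2-SVP//B3LYP-D3(BJ)/def2-SVP, in electronic energy in the gas phase, moves the barrier, counted from the minimum at the reactant end of the path, by 0.9 kcal/mol, which counts as about the same. Next is a level that changes both parts of its name: going from B3LYP-D3(BJ)/def2-SVP to M06-2X/def2-TZVP//B3LYP-D3(BJ)/def2-SVP, in electronic energy in the gas phase, raises the barrier, counted from the minimum at the reactant end of the path, by 5.4 kcal/mol. For the remaining level, going from B3LYP-D3(BJ)/def2-SVP to ωB97M-V/def2-TZVP//B3LYP-D3(BJ)/def2-SVP, in electronic energy in the gas phase, raises the barrier, counted from the minimum at the reactant end of the path, by 2.4 kcal/mol.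

The barriers themselves can now be set side by side in the same order of levels. The calculation gives them as follows: on the geometries optimised at B3LYP-D3(BJ)/def2-SVP, the saddle point's and those of the minima on both sides, the barrier in electronic energy above the minimum at the reactant end of the path in the gas phase comes to 93.8 kcal/mol at B3LYP-D3(BJ)/def2-SVP, 94.7 kcal/mol at B3LYP/def2-SVP, 99.2 kcal/mol at M06-2X/def2-TZVP and 96.2 kcal/mol at ωB97M-V/def2-TZVP.

What does the step cost between its two ends? At the geometry's own level the calculation gives a reaction energy of 74.2 kcal/mol in electronic energy between the minima at the two ends of the path at B3LYP-D3(BJ)/def2-SVP in the gas phase. The first single point yields a reaction energy of 73.5 kcal/mol in electronic energy between the minima at the two ends of the path at B3LYP/def2-SVP//B3LYP-D3(BJ)/def2-SVP in the gas phase. Then comes a reaction energy of 73.5 kcal/mol in electronic energy between the minima at the two ends of the path at M06-2X/def2-TZVP//B3LYP-D3(BJ)/def2-SVP in the gas phase. The series closes with a reaction energy of 71.3 kcal/mol in electronic energy between the minima at the two ends of the path at ωB97M-V/def2-TZVP//B3LYP-D3(BJ)/def2-SVP in the gas phase.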